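`c1cc(/[CH:4]=[CH:6]/[CH2:1][N:9]=[N+:7]=[N-:8])ccn1`

A pyridine ring on C4 and an azide group on C1 stand at the two ends of the allyl unit in `c1cc(/[CH:4]=[CH:6]/[CH2:1][N:9]=[N+:7]=[N-:8])ccn1>>c1cc([C@@H:4]([N:8]=[N+:7]=[N-:9])[CH:6]=[CH2:1])ccn1`. As drawn, from left to right, this step is a [3,3]-sigmatropic shift of an allylic azide (Winstein rearrangement). The reactant is a trans alkene with a double bond between C4 and C6. C4 bears one hydrogen and the pyridine ring, which is attached through the ring carbon opposite the ring nitrogen. C6 bears one hydrogen and the methylene carbon C1. C1 is bonded to N9, the inner atom of the azide chain N9, N7, N8; N7 carries the formal positive charge and N8 the formal negative charge. In the step, the new bond N8-C4 forms and N9-C1 breaks. C1-C6 rises to a double bond and C6-C4 drops to a single bond. In the product, C4 is a stereocentre bearing hydrogen, the pyridine ring, N8 and C6. C1 is the terminal methylene carbon of the vinyl group, N8 is the inner atom of the azide chain, and N9 is its end, with the formal negative charge. Every barrier is taken from the reactant at its lowest located minimum; every barrier here is an electronic energy at B3LYP-D3(BJ)/def2-SVP; no structure was relaxed in a solvent model: each such model acts on the gas-phase geometries as they are. This step's barrier is 26.0 kcal/mol in the gas phase and 24.4 kcal/mol in a conductor-like polarizable continuum model of acetonitrile; that makes a shift of -1.6 kcal/mol. Looking at all 140 counted steps of this class, the median of the shifts is -1.7 kcal/mol, and -2.6 kcal/mol to -0.7 kcal/mol is the span of eight in ten; this step, itself counted, lies within that span. Turning to a further step of this class, the barrier in the gas phase less 1.7 kcal/mol serves as the estimate of the one in the conductor-like model of acetonitrile, the margin being 1.0 kcal/mol (so far does the span reach from its median); that margin is on the change of medium alone; with 1.0 kcal/mol of margin on 1.7 kcal/mol, eight cases of ten share the sign of the shift, while its size runs from -2.6 kcal/mol to -0.7 kcal/mol. With this step's own numbers the rule reads 26.0 kcal/mol less 1.7 kcal/mol, or 24.3 kcal/mol; the calculation in the conductor-like model of acetonitrile gives 24.4 kcal/mol, a distance of 0.1 kcal/mol, inside the margin; with nothing taken off the gap would be 1.6 kcal/mol.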